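Two reactions, and I read both drawings before anything else. `[H]/N=[C:10]([OH:8])/[CH:5]=[C:4](\C)N>>C[C:4](N)([OH:8])[CH:5]=[C:10]=N` is the first reaction, and `N[C:7](N)=[NH:2].[H]/N=[N:12]\[NH:6]C>>[H]/N=[N:12]\[NH:2][C:7](N)(N)[NH:6]C` is the second reaction. They share no molecule. I take them one at a time.

The first reaction starts from one molecule, `[H]/N=[C:10]([OH:8])/[CH:5]=[C:4](\C)N`. I walk along its chain. At one end sits C10. It carries the hydroxyl group, whose oxygen is O8, and it is double-bonded to an imine nitrogen bearing a hydrogen. C10 is singly bonded to C5, a carbon with one hydrogen. C5 is double-bonded to C4. C4 carries a methyl group and an amino group. The skeleton is three carbons in a row, with heteroatoms at both ends.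

Now the product, `C[C:4](N)([OH:8])[CH:5]=[C:10]=N`. O8 sits on C4 here. I commit to the bond list. C4-O8 forms. C10-O8 breaks. C4-C5 drops to a single bond. C10-C5 rises to a double bond. The hydroxyl group keeps its hydrogen and moves whole from one end of the three-carbon unit to the other. C4 ends with four single bonds: to the methyl group, to the amino group, to O8 and to C5. C10 ends with two double bonds, one to C5 and one to its nitrogen, a cumulated unit absent at the start. One molecule goes in and one molecule comes out, with the same atoms. The reacting atoms C4, C5, C10 and O8 form a ring of four atoms at the transition state.

The level is ωB97M-V/def2-TZVP on geometries from B3LYP-D3(BJ)/def2-SVP in the gas phase throughout; the first reaction's barriers are counted from the minimum at the reactant end of the path, the second's from the separated molecules. A frequency calculation at B3LYP-D3(BJ)/def2-SVP gives the zero-point and thermal terms; the temperature is 298.15 K. From electronic energy to free energy, the first reaction's barrier in kcal/mol reads 57.9 (electronic energy), 55.1 (zero-point energy added), 55.0 (enthalpy), 55.6 (free energy, harmonic, 1 atm), 55.4 (free energy, low modes after Grimme, 1 M).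

On to the second reaction. Two molecules go in. One is `N[C:7](N)=[NH:2]`, guanidine: C7 at the centre, two amino groups on it, and a double bond to N2, which bears one hydrogen. The other is `[H]/N=[N:12]\[NH:6]C`, a chain of three nitrogens. N12 is the middle one. It is double-bonded to a terminal nitrogen with a hydrogen, and singly bonded to N6. N6 carries a hydrogen and a methyl group.

The product is `[H]/N=[N:12]\[NH:2][C:7](N)(N)[NH:6]C`. I trace it. N6 is on C7 now, and N2 is on N12. Again I commit to the bond list. N6-C7 forms. N12-N2 forms. N6-N12 breaks. C7-N2 drops to a single bond. In the product, N2 and C7 stand in a row between N12 and N6. C7 ends bonded to four nitrogens: the two amino groups, N2 and N6. The double bond from N12 to the terminal nitrogen is drawn the same on both sides. N2 and N6 each keep their hydrogen. Two molecules go in and one comes out. The reacting atoms N6, C7, N2 and N12 form a ring of four atoms at the transition state.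

The barrier of the second reaction, kind by kind, in kcal/mol: 67.1 (electronic energy), 65.6 (with zero-point energy), 65.2 (enthalpy), 77.8 (free energy, harmonic, 1 atm), 76.1 (free energy, low modes after Grimme, 1 M). At 298.15 K a move of the standard state from 1 atm to 1 M takes 1.9 kcal/mol (RT ln 24.46) off a free-energy barrier where two molecules become one saddle point, as in the second reaction; where one species goes in, as in the first reaction, it changes nothing. Apart from the standard state, the last step moves the first reaction's barrier by about -0.1 and the second's by about +0.2 kcal/mol: the low modes' treatment after Grimme.

Now I lay the drawings next to each other. I start with what is alike. In each, the reacting atoms close a ring of four at the transition state. In each, a double bond of the starting material is drawn single in the product. In each, a group leaves one atom and lands on another with its hydrogens untouched. Each ends in one molecule. Then what is unlike. The ring of the first reaction holds three carbons and an oxygen; the ring of the second reaction holds three nitrogens and a carbon. The first reaction builds a new double bond; the second reaction, as drawn, builds none. In the first reaction one bond forms and one breaks; in the second reaction two bonds form and one breaks.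

Counting what goes in, the second reaction starts from two molecules, the first reaction from one; in neither is a hydrogen among the atoms whose bonds form or break. For the hydroxyl shift against the joining of two molecules, the second reaction's barrier is the higher in both: by 9.2 kcal/mol in electronic energy and by 20.7 kcal/mol in free energy (low modes after Grimme, 1 M), a gap wider by 11.5 kcal/mol. One molecule on one side, two on the other: going from enthalpy to free energy (harmonic, 1 atm) moves the second reaction's barrier by +12.6 and the first reaction's by +0.6 kcal/mol: the second reaction's step is the higher by 12.0 kcal/mol. The hydroxyl shift keeps one molecule as one structure at its saddle point. Of the first reaction's step of +0.6 kcal/mol from enthalpy to free energy (harmonic, 1 atm), translation gives 0.0, rotation +0.1, the vibrations +0.5 kcal/mol. Guanidine and the nitrogen chain are one structure at their saddle point, tied through N6-C7 and N12-N2, the two bonds that form. Of the second reaction's step of +12.6 kcal/mol from enthalpy to free energy (harmonic, 1 atm), translation gives +10.7, rotation +5.7, the vibrations -3.8 kcal/mol. Whole molecules next: of the two steps from enthalpy to free energy, the motion of whole molecules (translation and rotation) gives +16.4 in the second reaction and +0.1 kcal/mol in the first reaction: in the second reaction the vibrations give back a part of what the lost motion costs. Looking at how many molecules go in, the step from enthalpy to free energy is the higher for the reaction from two molecules, as in 100 of 100 pairs of this kind. At the saddle point the two partners are one structure: what were free motions of two whole molecules are vibrations of one; that costs entropy, and so free energy at 298.15 K. Now each reaction by itself: the largest single step in size is the step from electronic energy to electronic energy with zero-point energy in the first reaction, -2.8 kcal/mol, and the step from enthalpy to free energy (harmonic, 1 atm) in the second, +12.6 kcal/mol.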